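Take the drawings as they stand, and look at what sits on the reacting atoms. Start with `O=[C:1]=[CH:4]Br`: C4 carries a bromine and a hydrogen and is double-bonded to C1, and C1 in turn carries a doubly bonded oxygen. Then take `CC(C)(C)OC[CH:7]=[O:8]`: C7 carries a hydrogen and a methylene group, and that methylene group leads through an ether oxygen to a tert-butyl group. O8 is the carbonyl oxygen on C7.

Which bonds have to change? Write the step out with its labels, `O=[C:1]=[CH:4]Br.CC(C)(C)OC[CH:7]=[O:8]>>CC(C)(C)OC[C@@H:7]1[C@@H:4](Br)[C:1](=O)[O:8]1`, and you can read off the changes. C4-C7 forms and C1-O8 forms. C4-C1 drops to a single bond, and C7-O8 drops to a single bond. The product is a four-membered ring, a lactone.

So where is the fork? Both paths make the same bonds from the same two molecules, and you tell them apart by name. The trans lactone path ends at `CC(C)(C)OC[C@H:7]1[O:8][C:1](=O)[C@@H:4]1Br`, and the cis lactone path ends at `CC(C)(C)OC[C@H:7]1[O:8][C:1](=O)[C@H:4]1Br`. Compare the two drawings and you find them different at C4 alone, in the arrangement of its bromine and its hydrogen.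

What would you expect from the structures alone? The forecaster pictured the aldehyde coming in across the ketene and the ring closing with a twist. The forecaster reasoned that the bromine would rotate outward in that twist, away from the forming ring. It reasoned that the aldehyde arm would then settle over the side of the ketene hydrogen, and that this would put arm and bromine on the same side of the finished ring. The forecaster thought that the trans arrangement would force bromine and arm past each other or turn the arm inward, and that either move would cost energy. The forecaster expected that the cis lactone path would have the lower barrier. The forecaster reasoned that a bromine of moderate size and a flexible arm would keep the gap between the two barriers from growing large.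

What follows is electronic energy at ωB97M-V/def2-TZVP on geometries from B3LYP-D3(BJ)/def2-SVP in the gas phase wherever nothing else is named, with each barrier counted from the separated molecules. The blind forecast that the cis lactone path would have the lower barrier holds: the barrier in electronic energy above the separated molecules at ωB97M-V/def2-TZVP//B3LYP-D3(BJ)/def2-SVP in the gas phase on the cis lactone path, 17.6 kcal/mol, is lower than that on the trans lactone path, 18.9 kcal/mol. On the size of the gap, the blind forecast of 1.5 kcal/mol for the gap by which the cis lactone path would lie below the other, both barriers taken in electronic energy above the separated molecules at ωB97M-V/def2-TZVP//B3LYP-D3(BJ)/def2-SVP in the gas phase, came out 0.2 kcal/mol too large, which counts as a hit.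

Now follow each path to its saddle point. The optimised structures show C4-C7 at 2.42 Å and C1-O8 at 1.64 Å at the transition state of the trans lactone path, and C4-C7 at 2.26 Å and C1-O8 at 1.83 Å at the transition state of the cis lactone path. The bond orders are of Wiberg's kind, in the IAO basis, at B3LYP-D3(BJ)/def2-SVP. How far have the new bonds come? The share of its change in bond order that C4-C7 has made at the transition state of the trans lactone path, 29%, and that at the transition state of the cis lactone path, 29%, are about the same, and the share of its change in bond order that C1-O8 has made at the transition state of the cis lactone path, 37%, is smaller than that at the transition state of the trans lactone path, 53%. Where does each saddle point stand on its path? The transition state of the trans lactone path is central, and the transition state of the cis lactone path is early.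

Now put the two paths side by side. The cis lactone path is favoured over the trans lactone path, of the paths computed, and the barrier in electronic energy above the separated molecules at ωB97M-V/def2-TZVP//B3LYP-D3(BJ)/def2-SVP in the gas phase of the cis lactone path lies 1.3 kcal/mol below that of the trans lactone path. That verdict comes from ωB97M-V/def2-TZVP, and the levels tried divide on it. For the level of the geometries, the barrier in electronic energy above the separated molecules at B3LYP-D3(BJ)/def2-SVP in the gas phase on the trans lactone path, 14.0 kcal/mol, and that on the cis lactone path, 13.6 kcal/mol, are about the same.

And the finished lactones? The reaction energy in electronic energy between the separate, relaxed molecules of the two sides at ωB97M-V/def2-TZVP//B3LYP-D3(BJ)/def2-SVP in the gas phase on the cis lactone path, -38.3 kcal/mol, is higher than that on the trans lactone path, -39.8 kcal/mol.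

Does the C1-O8 distance at the transition state go along with the barrier in this pair?

In this pair the lower barrier in electronic energy above the separated molecules at ωB97M-V/def2-TZVP//B3LYP-D3(BJ)/def2-SVP in the gas phase goes with the longer C1-O8 distance at the transition state.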